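Start with the drawing, since it tells you most of what you need: `CC/[CH:4]=[N+:7](\C)[CH2-:9].CC[C:2]#[CH:6]>>CC[C@@H:4]1[N:7](C)[CH2:9][CH:6]=[C:2]1CC`. An ethyl group sits on C4 and a methyl group on N7, while C9 is a bare methylene end. On the other molecule an ethyl group sits on C2, and C6 is the terminal carbon with its hydrogen. N7 bears a formal positive charge and C9 a formal negative one.

The step drawn here, read from left to right, is a 1,3-dipolar cycloaddition of an azomethine ylide to an alkyne. Partner A is `[CH2-:9]/[N+:7](C)=[CH:4]/CC`, which bears C4, N7 and C9, and partner B is `[CH:6]#[C:2]CC`, which bears C2 and C6.

Two bonds have to form, C4-C2 and C9-C6, and they close a five-membered ring through N7. No bond breaks as drawn. On the way C4-N7 drops to a single bond, and the triple bond C2-C6 ends up as the double bond of the ring.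

What would one expect from these drawings alone, with no computer at hand? The forecaster reasoned that partner A should be a high-energy dipole with a small frontier-orbital gap, and that partner B should push the barrier up for lack of any activating group. The forecaster thought that C9 should carry the larger orbital coefficient, and that C6 should be just as easy to reach. The forecaster expected C4-C2 to lag, since two carbons that each bear an ethyl group would have to meet. It concluded that C9-C6 would be the bond further along at the transition state, and the shorter of the two.

Now for the saddle point itself. The calculation locates it with a single imaginary frequency of 231i cm-1. The optimised structure has C4-C2 at 2.59 Å and C9-C6 at 2.55 Å at the transition state. The forecast of 2.45 Å for C4-C2 came out 0.14 Å too short, which counts as a hit. Turning to the methylene end, the forecast of 2.20 Å for C9-C6 came out 0.35 Å too short. For scale, the finished ring has C4-C2 at 1.53 Å at the product end of the path and C9-C6 at 1.52 Å.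

Distances are one gauge, and electron sharing between the atoms is another. The bond orders are of Wiberg's kind, in the IAO basis and the charges are IAO charges, at B3LYP-D3(BJ)/def2-SVP. On that gauge the saddle point has a C4-C2 bond order of 0.16 at the transition state and a C9-C6 bond order of 0.19. C4-C2 has made 15% of its change in bond order, and C9-C6 has made 16% of its change in bond order. The blind forecast that C9-C6 would be further along than C4-C2 at the transition state does not hold: at the transition state, C9-C6 and C4-C2 are about equally far along. This is an early transition state, and along the path the bonds change in one stage.

Which partner hands over electrons on the way up? Partner A has given up 0.11 e of charge at the transition state, and partner B has taken up 0.11 e of charge at the transition state.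

How high is the climb, then? Unless the sentence names something else, read every energy as electronic energy at M06-2X/def2-TZVP on geometries from B3LYP-D3(BJ)/def2-SVP in the gas phase and every barrier as measured from the complex of the two partners. The calculation arrives at a barrier of 3.5 kcal/mol at M06-2X/def2-TZVP//B3LYP-D3(BJ)/def2-SVP in the gas phase, in electronic energy, above the complex of the two partners. The blind forecast of 12.0 kcal/mol for the barrier in electronic energy above the complex of the two partners at M06-2X/def2-TZVP//B3LYP-D3(BJ)/def2-SVP in the gas phase came out 8.5 kcal/mol too high.

What does it cost to bend each partner into shape? The electronic distortion energy of partner B at B3LYP-D3(BJ)/def2-SVP in the gas phase, 4.7 kcal/mol, is larger than that of partner A, 3.3 kcal/mol. Once bent, the two partners meet with an electronic interaction energy of -11.2 kcal/mol between the two distorted partners at the transition state at B3LYP-D3(BJ)/def2-SVP in the gas phase.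

Where does the step end, once the ring is closed? It finishes with a -78.4 kcal/mol reaction energy at M06-2X/def2-TZVP//B3LYP-D3(BJ)/def2-SVP in the gas phase, in electronic energy, between the minima at the two ends of the path.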